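What could the forecaster see, and what was hidden from it? It had the drawn structures, the list of bonds that change, and the question; every number of the calculation was out of its sight. The reaction is `[H]/[N:1]=[CH:4]/[C:7](C)=[NH+:2]\[CH2-:3].O[CH3:6]>>C/[C:7](=[CH:4]/[NH2:1])[NH:2][CH2:3][CH2:6]O`, and partner A is `[H]/[N:1]=[CH:4]/[C:7](C)=[NH+:2]\[CH2-:3]`, which bears N1, N2, C3, C4 and C7, and partner B is `[CH3:6]O`, which bears C6 and H6. Reading the drawing is free to anyone. C3 carries the formal negative charge and N2 the formal positive one. C6-C3 forms, N1-H6 forms, and C6-H6 breaks. The reacting atoms close a ring of seven in the transition state.

What has to be known for a barrier? The forecaster reasoned that breaking a carbon-hydrogen bond at a saturated carbon would be costly. It thought that the hydroxyl group on C6 should weaken that bond and should steady the positive character expected to build up at C6. The forecaster argued that the charge-separated starting molecule would be high in energy, so that the step should release much energy. Weighing these against each other, the forecaster expected a barrier that would be hard to cross yet passable.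

What has to be known for the geometry? The forecaster reasoned that the energy release would pull the transition state toward the reactant side. It thought that C6-H6 would all the same have to stretch appreciably for H6 to reach N1. The forecaster expected C6-C3 to be still long there. To the forecaster that pairing would be neither of the two extremes, and it guessed a central transition state.

Now the calculation, geometry to begin with. Is there one event or several? On that, the path has a single stage. At the saddle point the calculation gives C6-C3 at 2.33 Å and N1-H6 at 1.43 Å and C6-H6 at 1.33 Å at the transition state. For reference, the calculation puts C6-H6 at 1.11 Å at the reactant end of the path and C6-C3 at 1.54 Å at the product end of the path. Which atoms move in the mode that crosses the saddle? The calculation finds a single imaginary frequency of 1494i cm-1, in which N1-H6 makes up 59% of the stretching of the three forming and breaking bonds in the imaginary mode and C6-H6 makes up 41% of the stretching of the three forming and breaking bonds in the imaginary mode.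

How far have the bonds changed? A convention is needed here: the bond orders are of Wiberg's kind, in the IAO basis and the charges are IAO charges, at B3LYP-D3(BJ)/def2-SVP. By that count, on average the three forming and breaking bonds stand at 38% of their change in bond order at the transition state.

How high is the saddle? A second convention: unless something else is named, an energy here is an electronic energy at ωB97M-V/def2-TZVP on geometries from B3LYP-D3(BJ)/def2-SVP in the gas phase, and a barrier is counted from the separated molecules. The calculation gives a barrier of 33.5 kcal/mol in electronic energy above the separated molecules at ωB97M-V/def2-TZVP//B3LYP-D3(BJ)/def2-SVP in the gas phase. What is spent on bending each molecule into shape? On that, the electronic distortion energy of partner B at B3LYP-D3(BJ)/def2-SVP in the gas phase, 29.9 kcal/mol, is larger than that of partner A, 26.9 kcal/mol. Against this cost the calculation sets an electronic interaction energy of -27.6 kcal/mol between the two distorted partners at the transition state at B3LYP-D3(BJ)/def2-SVP in the gas phase.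

The verdicts come item by item. On the barrier: the blind forecast of 30.0 kcal/mol for the barrier in electronic energy above the separated molecules at ωB97M-V/def2-TZVP//B3LYP-D3(BJ)/def2-SVP in the gas phase came out 3.5 kcal/mol too low. On the new carbon-carbon bond: the blind forecast of 2.25 Å for C6-C3 at the transition state came out 0.08 Å too short, which counts as a hit. On the breaking bond: the forecast of 1.35 Å for C6-H6 came out 0.02 Å too long, which counts as a hit. On the position along the path: the blind forecast that the transition state would be central does not hold: this is an early transition state.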